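`[Pd:4]([C@@H:6](C(=O)OC)[CH2:5]c1c(C(Nc2ccncc2)=O)sc2ccccc21)(<-[C:3]1N(C=CN1c1c(C(C)C)cccc1C(C)C)c1c(cccc1C(C)C)C(C)C)[Br:1]`

The benzothiophene on C5, the amide arm on it that ends in a pyridine ring, and the ester on C6 stay as they are on both sides of this step, and that clears the view for your question about what moves: `[Pd:4]([C@@H:6](C(=O)OC)[CH2:5]c1c(C(Nc2ccncc2)=O)sc2ccccc21)(<-[C:3]1N(C=CN1c1c(C(C)C)cccc1C(C)C)c1c(cccc1C(C)C)C(C)C)[Br:1]>>[PdH:4]<-1(<-[CH:6](C(OC)=O)=[CH:5]1c1c(sc2ccccc12)C(Nc1ccncc1)=O)(<-[C:3]1N(C=CN1c1c(cccc1C(C)C)C(C)C)c1c(cccc1C(C)C)C(C)C)[Br:1]`. The step is the loss of a beta hydrogen from a palladium alkyl to the metal. What sits on the metal? In the starting complex Pd4 bears a bis(diisopropylphenyl) imidazolylidene carbene and bromide. At the start H5 and C5 are held by Pd4 in an agostic contact, which the drawing leaves out. As drawn, Pd4-H5 forms, and C5-H5 breaks; C5 joins Pd4 as part of the bound alkene. Energies and coordinates rest on a neural network potential named OrbMol v2.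

Working from the drawing, the kind of step and a note on the starting form, with no number before it, the forecaster judged the start to be already far along the path, its C5-H5 bond stretched and its open site filled, which left only a slide of H5 from C5 onto the metal, with no ligand lost or rotated. It reasoned that C6 and the carbene carbon C3, a pair of strong donors facing each other across the metal, would weaken Pd4-C6 and help that bond turn into a side-on hold. Bromide, roughly opposite the agostic hydrogen, seemed a suitable partner for a developing hydride, as it competes weakly and also gives electrons from its filled orbitals. The forecaster counted the ester and the benzothiophene, both conjugated with the developing alkene, as stabilising the late part of the path, and it took the benzylic position of H5 as a further help. The flanking aryl rings of the carbene seemed to favour low coordination and add little strain, and the amide arm looked like a spectator. All this led it to forecast a small barrier, the agostic minimum having already paid much of the cost, and a somewhat late saddle with the hydrogen near a true hydride distance from Pd4.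

Now to the calculation. OrbMol v2 approximates ωB97M-V/def2-TZVPD, and a small network trained at this level on similar steps corrected its electronic energies. How tall is the step, then? The scale is gas-phase electronic energy, from the starting minimum. The path crosses a saddle point 2.3 kcal/mol above the start. The path was followed from a single initial conformer. The guess for the barrier, 4.0 kcal/mol, proved 1.7 kcal/mol too high. The end minus the start comes to -0.2 kcal/mol, and the two count as level. One barrier of the step, forward or back, is near the error of the method. The electronic energies include no zero-point energy, and a hydrogen moves in this step.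

How far does the hydrogen travel? C5-H5 runs from 1.22 Å at the outset to 1.66 Å at the top, and for C5-H5 at the saddle the forecast came to 1.45 Å, 0.21 Å too short. Pd4-H5 is 1.55 Å at the top and 1.52 Å at the finish. On Pd4-H5 at the transition state the forecaster offered 1.62 Å, which is 0.07 Å too long. The angle C5-H5-Pd4 runs from 88° at the top to 71° at the finish. Now follow the carbons that become the alkene. At the outset Pd4-C5 is 2.28 Å, at the top 2.22 Å. Pd4-C6 is 2.04 Å at the outset, 2.14 Å at the top and 2.24 Å at the finish. C6-C5 passes from 1.48 Å through 1.41 Å at the top to 1.37 Å. The ligands that stay on the metal take part as well. Pd4-Br1 passes from 2.44 Å at the outset to 2.51 Å at the top and to 2.55 Å at the finish. Pd4-C3 is 2.07 Å at the outset, 2.04 Å at the top and 2.00 Å at the finish. Last comes the arrangement of the product. The bound alkene ends with its two groups on opposite sides of the double bond. At the start C6 stands across Pd4 from C3, at the end the former H5 from Br1; rearranged forms were not computed.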